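What sits on the reacting atoms in `FC(F)(F)c1ccc([N:5]=[N+:9]=[N-:8])cc1.FC(F)C[C:7]#[CH:3]>>FC(F)C[c:7]1[n:8][n:9][n:5](-c2ccc(C(F)(F)F)cc2)[cH:3]1`? N5 carries the aryl ring, whose trifluoromethyl group stands para to it. N8 is the terminal nitrogen of the azide, with N9 between it and N5. C3 carries a hydrogen, and C7 carries a methylene that leads on to a difluoromethyl end. Two bonds form, N5-C3 and N8-C7. The product holds a ring of five atoms. As drawn, from left to right, this step is a 1,3-dipolar cycloaddition of an azide to an alkyne.

What might one expect from the structures alone? The forecaster reasoned that the azide would have to bend and that the alkyne would have to distort from linearity. It expected the trifluoromethyl group to shave a little off the barrier. It expected the difluoro side chain to make the alkyne a slightly poorer donor, and it thought the two effects would roughly offset. The forecaster judged that the orientation drawn would push the barrier a little upward. The forecaster reasoned that trading two pi bonds for two strong sigma bonds and a triazole ring should make the step strongly downhill. It expected an electronic energy without corrections to be more negative still.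

Any energy needs a convention first: unless something else is named, an energy here is an electronic energy at ωB97M-V/def2-TZVP on geometries from B3LYP-D3(BJ)/def2-SVP in the gas phase and a barrier is counted from the separated molecules. How high is the climb, then? The calculation gives a barrier that comes to 19.9 kcal/mol in electronic energy above the separated molecules at ωB97M-V/def2-TZVP//B3LYP-D3(BJ)/def2-SVP in the gas phase. The blind forecast of 26.0 kcal/mol for the barrier in electronic energy above the separated molecules at ωB97M-V/def2-TZVP//B3LYP-D3(BJ)/def2-SVP in the gas phase lies 6.1 kcal/mol over the calculated value.

Where else can the count start? The path has a minimum at its reactant end, and for that zero there is a barrier that comes to 23.7 kcal/mol in electronic energy above the complex of the two partners at ωB97M-V/def2-TZVP//B3LYP-D3(BJ)/def2-SVP in the gas phase. How wide is the gap between the two zeros at the level of the geometries? Counted from the complex of the two partners the barrier in electronic energy at B3LYP-D3(BJ)/def2-SVP in the gas phase is 5.5 kcal/mol higher than counted from the separated molecules. Keep basis-set superposition in mind: with a double-zeta basis, partners that sit close use each other's basis functions, so the complex and the saddle point both come out a few kcal/mol too low relative to the separated molecules.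

Does the number depend on the method? Keep the geometries, and the barrier in electronic energy above the separated molecules in the gas phase, always with the saddle point and the minima on both sides as optimised at B3LYP-D3(BJ)/def2-SVP, comes to 13.7 kcal/mol at B3LYP-D3(BJ)/def2-SVP, 17.3 kcal/mol at B3LYP-D3(BJ)/def2-TZVP, 19.9 kcal/mol at M06-2X/6-311+G(d,p), 13.8 kcal/mol at PBE0-D3(BJ)/def2-SVP and 19.9 kcal/mol at ωB97M-V/def2-TZVP. How large is each departure from the level of the geometries? One comparison stays within the same functional: with B3LYP-D3(BJ)/def2-SVP as the reference, B3LYP-D3(BJ)/def2-TZVP//B3LYP-D3(BJ)/def2-SVP gives a barrier, counted from the separated molecules, that is 3.6 kcal/mol higher, in electronic energy in the gas phase. A second comparison brings in another functional and basis: with B3LYP-D3(BJ)/def2-SVP as the reference, M06-2X/6-311+G(d,p)//B3LYP-D3(BJ)/def2-SVP gives a barrier, counted from the separated molecules, that is 6.2 kcal/mol higher, in electronic energy in the gas phase. For the third, with B3LYP-D3(BJ)/def2-SVP as the reference, PBE0-D3(BJ)/def2-SVP//B3LYP-D3(BJ)/def2-SVP moves the barrier, counted from the separated molecules, by no more than 0.1 kcal/mol, in electronic energy in the gas phase: the two values count as about the same.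

Where does the step lead? The path ends with a reaction energy of -68.8 kcal/mol in electronic energy between the minima at the two ends of the path at ωB97M-V/def2-TZVP//B3LYP-D3(BJ)/def2-SVP in the gas phase. The geometries' own level has a reaction energy of -67.2 kcal/mol in electronic energy between the minima at the two ends of the path at B3LYP-D3(BJ)/def2-SVP in the gas phase. The separated molecules give a reaction energy of -72.6 kcal/mol in electronic energy between the separate, relaxed molecules of the two sides at ωB97M-V/def2-TZVP//B3LYP-D3(BJ)/def2-SVP in the gas phase. The blind forecast of -63.0 kcal/mol for the reaction energy in electronic energy between the separate, relaxed molecules of the two sides at ωB97M-V/def2-TZVP//B3LYP-D3(BJ)/def2-SVP in the gas phase lies 9.6 kcal/mol over the calculated value.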